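Start from the reactant `C=[C:3]=[C:9](C)O[CH2:8][CH2:6]N`. C3 is the middle carbon of an allene, with a terminal methylene on one side and C9 on the other. C9 carries a methyl group and the ether oxygen. The oxygen is bonded to C8, C8 is bonded to C6, and C6 bears the amino group.

Which bonds must change to reach `C=[C:3](/[C:9](C)=[O+]\[CH2-:8])[CH2:6]N`? C8-C6 breaks and C6-C3 forms. C9-C3, drawn double in the reactant, drops to a single bond, and the bond between C9 and the oxygen rises to a double bond. The aminomethyl carbon thus moves from the ether side chain onto the allene. C6, C8, the oxygen, C9 and C3 make up a ring of five atoms at the transition state. As drawn, the product has a positive formal charge on the oxygen and a negative one on C8.

What would one expect from these structures alone? The forecaster reasoned that the amino group on C6 should support positive character on that carbon. It reasoned that C8-C6 would therefore stretch with the electrons staying on the side of C8 and the oxygen. The forecaster pictured C6 as detached from C8 and only weakly tied to C3 at the top, so that the new bond would close afterwards. The two bond changes were expected to come in sequence, in two stages. The forecaster judged that the charge-separated product should lie high above the reactant, and it concluded that the transition state would be late. The barrier was expected to exceed that energy difference.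

Some conventions come before any number. For the energies, what follows is electronic energy at B3LYP-D3(BJ)/def2-SVP in the gas phase wherever nothing else is named, with each barrier counted from the minimum at the reactant end of the path. For the bonding, the charges are IAO charges and the bond orders are of Wiberg's kind, in the IAO basis.

Where do the two carbon-carbon contacts stand at the start of the stretch? The calculation finds that at 2% of the stretch of the path in which the bonds change the electronic energy at B3LYP-D3(BJ)/def2-SVP in the gas phase is 27.2 kcal/mol above the minimum at the reactant end of the path, with C6-C3 at 2.50 Å (bond order 0.03), C8-C6 at 1.76 Å (0.90).

Where does the top of the path lie? According to the calculation, the transition state lies at 54% of the stretch of the path in which the bonds change. On the position: the blind forecast that the transition state would be late does not hold: judged by how far the bond changes have come, the transition state is central.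

How high is that top? The calculation gives a 70.0 kcal/mol barrier in electronic energy above the minimum at the reactant end of the path at B3LYP-D3(BJ)/def2-SVP in the gas phase. A second functional on the same geometry gives a 77.4 kcal/mol barrier in electronic energy above the minimum at the reactant end of the path at ωB97M-V/def2-TZVP//B3LYP-D3(BJ)/def2-SVP in the gas phase. On the height: the blind forecast of 48.0 kcal/mol for the barrier in electronic energy above the minimum at the reactant end of the path at B3LYP-D3(BJ)/def2-SVP in the gas phase came out 22.0 kcal/mol too low.

Do the two bonds change one after the other? The calculation places each midpoint on the path: C8-C6 is half changed at 47% of the stretch of the path in which the bonds change, and C6-C3 is half changed at 57% of that stretch. On the sequence: the blind forecast that C8-C6 would change before C6-C3 along the path has the numbers leaning its way: they put C8-C6 ahead, though not by enough on every measure for a firm call.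

How many stages does the path have? On its shape: the forecast that the path would run in two stages does not hold: the path runs in one stage.

What remains is the product end, where the thing to look at is again the pair of contacts around C6. There the calculation finds that at 96% of the stretch of the path in which the bonds change the electronic energy at B3LYP-D3(BJ)/def2-SVP in the gas phase is 45.9 kcal/mol above the minimum at the reactant end of the path, with C6-C3 at 1.63 Å (bond order 0.91), C8-C6 at 2.56 Å (0.05).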